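How high is the barrier of this step, and how far does that number depend on the calculation behind it?

Let us take it from the drawing, group by group: `C[C:1](C)=[C:2]=O.C[C:9]1=[CH:4]C1>>C[C:1]1(C)[C:2](=O)[C@@H:4]2C[C@:9]12C`. The step drawn here, read from left to right, is a [2+2] cycloaddition of a ketene with an alkene to a cyclobutanone.

The left-hand molecule, `C[C:1](C)=[C:2]=O`, is dimethylketene. C1 bears two methyl groups and no hydrogen, and it is doubly bonded to C2. C2 bears no carbon or hydrogen substituent at all: its second double bond goes to the oxygen. The right-hand molecule, `C[C:9]1=[CH:4]C1`, is a methylcyclopropene, a three-membered carbon ring with a double bond in it. That double bond joins C9, which bears a methyl group, to C4, which bears one hydrogen. The third ring atom is a methylene carbon bonded to both of them.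

The reacting atoms are therefore C1 and C2 of the ketene and C4 and C9 of the ring double bond. Two bonds form between the two molecules. C1-C9 forms and joins the two carbons that bear methyl groups. C2-C4 forms and joins the ketene carbon attached to oxygen to the ring carbon that bears the hydrogen. C1-C2 drops to a single bond, and C4-C9 drops to a single bond as well.

What is new in the product, `C[C:1]1(C)[C:2](=O)[C@@H:4]2C[C@@:9]21C`, is a four-membered ring made of C1, C2, C4 and C9. It shares the C4-C9 edge with the three-membered ring, and C2 is now a ketone carbon within the new ring.

Gas phase, electronic energies, barriers from the separated molecules; the geometries come from B3LYP-D3(BJ)/def2-SVP. At B3LYP-D3(BJ)/def2-SVP this step's barrier is 11.8 kcal/mol, at B3LYP-D3(BJ)/def2-TZVP 14.4 kcal/mol: a move by +2.6 kcal/mol. Its class, 87 steps computed alike, has a median of +2.9 kcal/mol for that change, with eight of ten from +2.0 kcal/mol to +4.0 kcal/mol: this step lies inside that span. What to allow for on a next step of this class computed alike: 1.1 kcal/mol around the barrier at B3LYP-D3(BJ)/def2-SVP with the class's median added, as in eight of ten or more of these steps. For this step too the sum came within the allowance: 14.7 kcal/mol, 0.3 kcal/mol from its barrier at B3LYP-D3(BJ)/def2-TZVP; without the median added the miss is 2.6 kcal/mol; this step is itself among the 87 steps counted.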